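The step as drawn is `O=C1CC[N+:8](=[CH2:5])[N-:9]1.C[C:4](CC(F)F)=[O:2]>>C[C@:4]1(CC(F)F)[CH2:5][N:8]2CCC(=O)[N:9]2[O:2]1`. On the left, C5 is a methylene end, doubly bonded to N8, the ring nitrogen that bears the positive charge. Next to N8 in the same five-membered ring stands N9, which bears the negative charge and is attached to the ring's carbonyl group. In the ketone, C4 carries a methyl group and a methylene group that leads on to a carbon with two fluorine atoms, and O2 is doubly bonded to C4.

Which bonds change? C5-C4 forms and N9-O2 forms. C5-N8 drops to a single bond, and C4-O2 drops to a single bond. The product holds a new five-membered ring of C4, C5, N8, N9 and O2, which shares the two nitrogens with the old ring. The step drawn here, read from left to right, is a 1,3-dipolar cycloaddition of an azomethine imine to a carbonyl group. This way round is one of two ways in which these two partners could add; calculation alone does not settle which way such partners take in an experiment.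

The saddle point, of exo shape, and the minima on both sides were optimised at B3LYP-D3(BJ)/def2-SVP, and each other level below is a single point on those structures. How high does the saddle point lie, and how far does that number differ from one level to the next? The setting, unless another is named: electronic energy, B3LYP-D3(BJ)/def2-SVP, the gas phase, with a barrier measured from the separated molecules.

What does each single point do to the barrier? Two of the levels share one basis set and differ in functional. For the first of the two, set against B3LYP-D3(BJ)/def2-SVP, B3LYP/6-31G(d)//B3LYP-D3(BJ)/def2-SVP raises the barrier, counted from the separated molecules, by 7.0 kcal/mol; both barriers are in electronic energy in the gas phase. For the second, set against B3LYP-D3(BJ)/def2-SVP, M06-2X/6-31G(d)//B3LYP-D3(BJ)/def2-SVP raises the barrier, counted from the separated molecules, by 1.3 kcal/mol; both barriers are in electronic energy in the gas phase. For the third level, with a functional and a basis set of its own, set against B3LYP-D3(BJ)/def2-SVP, ωB97X-D/def2-TZVP//B3LYP-D3(BJ)/def2-SVP raises the barrier, counted from the separated molecules, by 7.4 kcal/mol; both barriers are in electronic energy in the gas phase.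

With the shifts told, what are the barriers themselves, in the same order of levels? Keeping the structures of the saddle point and of the minima on both sides as B3LYP-D3(BJ)/def2-SVP gave them, the barrier in electronic energy above the separated molecules in the gas phase is 18.9 kcal/mol at B3LYP-D3(BJ)/def2-SVP, 25.9 kcal/mol at B3LYP/6-31G(d), 20.2 kcal/mol at M06-2X/6-31G(d) and 26.3 kcal/mol at ωB97X-D/def2-TZVP.

Now the reaction energies, in that order. The step from left to right carries a 9.3 kcal/mol reaction energy between the separate, relaxed molecules of the two sides, in electronic energy at B3LYP-D3(BJ)/def2-SVP in the gas phase. Next stands a 17.4 kcal/mol reaction energy between the separate, relaxed molecules of the two sides, in electronic energy at B3LYP/6-31G(d)//B3LYP-D3(BJ)/def2-SVP in the gas phase. Then comes a 0.8 kcal/mol reaction energy between the separate, relaxed molecules of the two sides, in electronic energy at M06-2X/6-31G(d)//B3LYP-D3(BJ)/def2-SVP in the gas phase. The series ends with a 10.7 kcal/mol reaction energy between the separate, relaxed molecules of the two sides, in electronic energy at ωB97X-D/def2-TZVP//B3LYP-D3(BJ)/def2-SVP in the gas phase.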